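Start with the drawing: `C[CH:5]=[N+:3]=[N-:2].c1coc([C:7]#[CH:4])n1>>C[C@H:5]1[N:3]=[N:2][CH:4]=[C:7]1c1ncco1`. The diazo partner `C[CH:5]=[N+:3]=[N-:2]` has a methyl group and a hydrogen on C5, the diazo carbon. In the drawing N3 carries the formal positive charge and the end nitrogen N2 the formal negative one. The alkyne `[CH:4]#[C:7]c1ncco1` has an oxazol-2-yl ring on C7 and a hydrogen on C4, the terminal alkyne carbon. The second member keeps the same diazo partner and swaps the alkyne for `[CH:4]#[C:7]CC#N`. That puts a cyanomethyl group on C7: a methylene joined to C7, and a cyano group on that methylene.

Both reactions draw the same way. C5-C7 forms, N2-C4 forms, and a ring of five atoms closes, with the methyl group on C5 and the changed group on C7. In the drawn product `C[C@H:5]1[N:3]=[N:2][CH:4]=[C:7]1c1ncco1`, N3 and N2 are joined by a double bond, and C7 and C4 by another, while C5-N3 has dropped from a double to a single bond. The one change in the structure sits directly on an atom that gains a bond.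

The forecaster reasoned that the barrier would depend largely on how low the empty pi orbital of the alkyne would sit. It expected the methylene of the cyanomethyl group to break conjugation and leave the cyano group a weak inductive pull. The oxazol-2-yl ring joined straight to C7 should lower that empty orbital substantially and spread out any developing charge. The forecaster judged that this orientation would trim the advantage of the ring. The forecaster expected the oxazol-2-yl member to have the lower barrier, and it guessed a figure for the gap.

Unless something else is named, barriers are counted from the separated molecules and given in electronic energy, in the gas phase, at ωB97M-V/def2-TZVP//B3LYP-D3(BJ)/def2-SVP. The blind forecast that the oxazol-2-yl member would have the lower barrier holds: the barrier in electronic energy above the separated molecules at ωB97M-V/def2-TZVP//B3LYP-D3(BJ)/def2-SVP in the gas phase for the oxazol-2-yl member, 8.5 kcal/mol, is lower than that for the cyanomethyl member, 12.0 kcal/mol. On the size of the gap, the blind forecast of 1.5 kcal/mol for the gap by which the oxazol-2-yl member would lie below the other, both barriers taken in electronic energy above the separated molecules at ωB97M-V/def2-TZVP//B3LYP-D3(BJ)/def2-SVP in the gas phase, came out 2.0 kcal/mol too small, which counts as a hit. Read from one member to the other, the barrier in electronic energy above the separated molecules at ωB97M-V/def2-TZVP//B3LYP-D3(BJ)/def2-SVP in the gas phase of the cyanomethyl member lies 3.5 kcal/mol above that of the oxazol-2-yl member.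

Now the transition states. The bond orders are of Wiberg's kind, in the IAO basis, at B3LYP-D3(BJ)/def2-SVP. The questions are how far C5-C7 has come, on the carbon holding the changed group, and how far N2-C4 has come at the terminal alkyne carbon. The two members are about the same in the mean share of their change in bond order that the two forming bonds have made, the share of its change in bond order that C5-C7 has made, the share of its change in bond order that N2-C4 has made and the synchronicity, all at the transition state. The transition state is early in both members.

For the ring products, the reaction energy in electronic energy between the separate, relaxed molecules of the two sides at ωB97M-V/def2-TZVP//B3LYP-D3(BJ)/def2-SVP in the gas phase for the oxazol-2-yl member, -64.4 kcal/mol, is lower than that for the cyanomethyl member, -60.3 kcal/mol. A second pair of barriers closes the comparison: the barrier in electronic energy above the separated molecules at B3LYP-D3(BJ)/def2-SVP in the gas phase for the oxazol-2-yl member, 5.2 kcal/mol, is lower than that for the cyanomethyl member, 8.9 kcal/mol.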